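`O=[C:6]1[CH2:8]/[C:4](=C\c2ccncc2)[O:9]1>>O=[C:6]=[O:9].C(c1ccncc1)=[C:4]=[CH2:8]`

`O=[C:6]1[CH2:8]/[C:4](=C\c2ncco2)[O:9]1>>O=[C:6]=[O:9].C(c1ncco1)=[C:4]=[CH2:8]`

Read from left to right, both reactions drawn here are of one class: each is a loss of carbon dioxide from a 4-alkylidene beta-lactone to an allene.

The two structures differ in one group, the ring on the exocyclic alkene carbon: the 4-pyridyl member carries a six-membered ring with one ring nitrogen, bonded through the carbon opposite that nitrogen, and the oxazol-2-yl member carries a five-membered ring with one oxygen and one nitrogen, bonded through the carbon that lies between them. Apart from this group the two reactants are drawn alike. Each is a four-membered lactone with an exocyclic carbon-carbon double bond. In the ring, the carbonyl carbon C6 is bonded to the methylene carbon C8 and to the ring oxygen O9, and O9 and C8 are both bonded to C4, which carries the exocyclic double bond. In both members C8-C6 and O9-C4 break, and no bond forms between atoms that were unbonded. C8-C4 rises to a double bond. C6-O9 rises to a double bond. The changed group sits on the exocyclic carbon, next to C4: it stands on no atom that loses a bond, and one carbon lies between it and C4. The products are carbon dioxide, which holds C6 and O9, and an allene, whose chain runs from the methylene end C8 through C4 to the carbon that bears the ring.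

A gap is called only where it is larger than 1.0 kcal/mol; the geometries come from B3LYP-D3(BJ)/def2-SVP for both kinds of energy, the harmonic frequencies from the same level; both members' barriers are counted from the reactant at its lowest located minimum; all barriers here come from one level, B3LYP-D3(BJ)/def2-SVP, in the gas phase; 298.15 K and 1 atm, ideal gas, are the conditions of the free energies. In electronic energy one finds a barrier of 49.8 kcal/mol for the 4-pyridyl member and of 53.3 kcal/mol for the oxazol-2-yl member, a gap of 3.5 kcal/mol with the 4-pyridyl member as the lower. In free energy the calculation gives 45.6 kcal/mol for the 4-pyridyl member and 49.0 kcal/mol for the oxazol-2-yl member; between the two lies a gap of 3.4 kcal/mol, the 4-pyridyl member being the lower. Going from electronic energy to free energy, the barrier of the 4-pyridyl member moves by -4.2 kcal/mol, that of the oxazol-2-yl member by -4.3 kcal/mol; the oxazol-2-yl member's barrier less the 4-pyridyl member's makes a gap of +3.5 kcal/mol before the change and of +3.4 kcal/mol after, a move of 0.1 kcal/mol. With 59 pairs of 50 reactions of this class counted, a barrier's move has a median size of 4.0 kcal/mol, a gap's move one of 0.6 kcal/mol, and eight of ten gaps move by no more than 0.8 kcal/mol; where the gap is called in electronic energy, in 42 pairs, the order holds in free energy in 38, turns in none and is too close to call in 4; the count takes in this pair too. For a further pair of this class, the gap in electronic energy stands for the gap in free energy, give or take 0.8 kcal/mol in eight cases of ten; a single barrier is another matter: its median move, 4.0 kcal/mol, is at least twice the gap's, 0.6 kcal/mol; none of these numbers says how accurate the harmonic treatment is. With 0.1 kcal/mol, the move of this pair's gap lies within the allowance of 0.8 kcal/mol; and the order stands: the lower barrier is the 4-pyridyl member's in electronic energy and in free energy.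

How often such an estimate holds was counted on some computed cases of the class; for further cases it may hold less often.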